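`Brc1ccc(S[C:7]([O:6][CH2:9][CH:5]=[CH2:2])=[S:3])cc1>>Brc1ccc(S[C:7](=[O:6])[S:3][CH2:2][CH:5]=[CH2:9])cc1`

`COc1ccccc1S[C:7]([O:6][CH2:9][CH:5]=[CH2:2])=[S:3]>>COc1ccccc1S[C:7](=[O:6])[S:3][CH2:2][CH:5]=[CH2:9]`

Read from left to right, both reactions drawn here are of one class: each is a [3,3] rearrangement of an O-allylic thiono compound to the S-allylic thiolo compound, drawn as one step.

One change separates the two structures: the aryl ring on the unlabelled sulfur carries a bromine para to that sulfur in the 4-bromophenyl member and a methoxy group ortho to that sulfur in the 2-methoxyphenyl member. Everything else in the drawings is identical, so the rest goes for both at once.

Each reactant is a dithiocarbonate. The central carbon C7 has three neighbours: the unlabelled aryl sulfur by a single bond, S3 by a double bond and O6 by a single bond. O6 carries the allyl chain, which runs from C9 through C5 to the terminal C2, with the double bond between C5 and C2.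

S3-C2 forms and O6-C9 breaks. Around the chain, C7-O6 rises to a double bond, S3-C7 drops to a single bond, C9-C5 rises to a double bond and C5-C2 drops to a single bond. The reacting ring is made of six atoms: S3, C7, O6, C9, C5 and C2.

The unlabelled sulfur stays bonded to C7 and to the aryl ring throughout, and C7 keeps all three neighbours. The changed group is therefore further off, neither on an atom that gains or loses a bond nor next to one.

Each product is again a dithiocarbonate: C7 is double-bonded to O6 and single-bonded to two sulfurs, the aryl sulfur and S3. S3 now carries the allyl chain through C2, and the chain's double bond lies between C9 and C5.

Either member's barrier starts from the reactant at its lowest located minimum; a gap is called only where it is larger than 1.0 kcal/mol; the numbers compared are electronic energies at B3LYP-D3(BJ)/def2-SVP; the geometries come from the gas phase for both media.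

In the gas phase one finds a barrier of 26.4 kcal/mol for the 4-bromophenyl member and of 24.5 kcal/mol for the 2-methoxyphenyl member: the 2-methoxyphenyl member has the lower one, by 1.9 kcal/mol.

The barriers in a conductor-like polarizable continuum model of acetonitrile are 24.0 kcal/mol for the 4-bromophenyl member and 22.2 kcal/mol for the 2-methoxyphenyl member: the 2-methoxyphenyl member has the lower one, by 1.8 kcal/mol.

Between the gas phase and the conductor-like model of acetonitrile the two barriers move by -2.4 kcal/mol (the 4-bromophenyl member) and -2.3 kcal/mol (the 2-methoxyphenyl member); the gap, the 2-methoxyphenyl member's barrier less the 4-bromophenyl member's, goes from -1.9 kcal/mol to -1.8 kcal/mol: a move of 0.1 kcal/mol.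

With 143 pairs of 121 reactions of this class counted, a barrier's move has a median size of 1.6 kcal/mol, a gap's move one of 0.5 kcal/mol, and eight of ten gaps move by no more than 1.3 kcal/mol; among the 79 pairs with a called gap in the gas phase the order is the same in the conductor-like model of acetonitrile for 53, the other way round for none and too close to call for 26; this pair is one of those counted.

Turning to a further pair of the class, what the gap is in the gas phase serves as the estimate in the conductor-like model of acetonitrile, and 1.3 kcal/mol is what eight of ten keep within; the barriers themselves move at least twice as far: 1.6 kcal/mol in the median against 0.5 kcal/mol; these numbers leave aside how near the continuum model comes to the truth.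

This pair's gap moves by 0.1 kcal/mol, within the 1.3 kcal/mol that eight of ten keep; the pair's order holds: the 2-methoxyphenyl member has the lower barrier in the gas phase and in the conductor-like model of acetonitrile.

How often such an estimate holds was counted on some computed cases of the class; for further cases it may hold less often.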